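In `CC[C:1]1([OH:8])[NH:4][C:2]1(C)N>>[H]/[N:4]=[C:1](/CC)[C:2](C)(N)[OH:8]`, what happens to the bonds, and how far does the barrier of this step depend on the kind of calculation?

One bond has to be made and two have to be broken: C2-O8 forms, while C2-N4 breaks and C1-O8 breaks. Beside these, C1-N4 rises to a double bond. A class means here the same pattern of bonds that form, break or change their order, between the same elements; its members are steps of two public data sets, computed anew.

Start with the reactant, `CC[C:1]1([OH:8])[NH:4][C:2]1(C)N`. It is an aziridine, a three-membered ring of C1, C2 and N4, and N4 bears a hydrogen. C1 carries an ethyl group and the hydroxyl group whose oxygen is O8. C2 carries a methyl group and an amino group. Neither ring carbon bears a hydrogen of its own. C1 therefore has one oxygen and one nitrogen on it, and C2 has two nitrogens on it, N4 and the nitrogen of the amino group. Neither side of the reaction carries a formal charge.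

The hydroxyl group changes carbon in this step: O8 starts on C1 and ends on C2, with its hydrogen still on it. N4 starts as the bridge between C1 and C2 and ends on C1 alone. The two ring carbons stay bonded to each other, and the ethyl, methyl and amino groups stay on the carbons that carry them. At the saddle point the reacting atoms form a ring of four atoms.

The product, `[H]/[N:4]=[C:1](/CC)[C:2](C)(N)[OH:8]`, is an open-chain imine. What is new in it is the double bond between C1 and N4, which still bears its hydrogen, and the hydroxyl group on C2, which now stands beside the methyl and amino groups.

Geometries from B3LYP-D3(BJ)/def2-SVP; on them electronic energies in the gas phase, barriers from the minimum at the reactant end of the path. 40.6 kcal/mol at B3LYP/def2-SVP, 39.8 kcal/mol at B3LYP-D3(BJ)/def2-SVP: this step's barrier moves by -0.8 kcal/mol between the two. The class's own record, 143 steps computed alike: a median move of -0.3 kcal/mol, eight of ten from -1.0 kcal/mol to +0.3 kcal/mol: this step lies inside that span. Between B3LYP/def2-SVP and B3LYP-D3(BJ)/def2-SVP the class's median move is small, -0.3 kcal/mol: on a next step of this class computed alike it is the allowance that counts: 0.7 kcal/mol around the barrier at B3LYP/def2-SVP with the median added, as in eight of ten or more of these steps. For this step too the sum came within the allowance: 40.3 kcal/mol, 0.5 kcal/mol from its barrier at B3LYP-D3(BJ)/def2-SVP; without the median added the miss is 0.8 kcal/mol; this step is one of the 143 steps counted.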